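Take the reaction as drawn, `CC(=O)[C:8]#[N+:1][S-:6].[CH2:9]=[O:4]>>CC(=O)[C:8]1=[N:1][S:6][CH2:9][O:4]1`, and begin with the bonds: C8-O4 and S6-C9 have to be made, and C8-N1 and O4-C9 each lose one bond but keep their atoms joined. As drawn, from left to right, this step is a 1,3-dipolar cycloaddition of a nitrile sulfide to a carbonyl group.

Keep your eye on the labels as we read each partner. What is the molecule on the left? It is a short chain: C8 is joined to N1 by a triple bond, and N1 is joined to S6 by a single bond. N1 carries a formal positive charge and S6 a formal negative charge. What sits on C8? An acetyl group: C8 is bonded to a carbonyl carbon, and that carbon bears a methyl group and its own oxygen. This oxygen has no label, and its double bond is drawn the same on both sides of the arrow. N1 bears no group of its own, and S6 is bonded to N1 alone.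

And the molecule on the right? It is formaldehyde, the smallest partner you can have here: C9 is joined to O4 by a double bond, and C9 bears two hydrogens and no other group. O4 is bonded to C9 alone.

Which atom meets which? The carbon end of the chain, C8, meets O4, and the sulfur end, S6, meets C9. Two new bonds form, C8-O4 and S6-C9, and no bond breaks outright. C8-N1 drops from a triple to a double bond, and O4-C9 drops to a single bond.

Now walk round the product: C8, N1, S6, C9, O4 and back to C8. Count those atoms and you have a five-membered ring. What does each atom carry there? C8 keeps the acetyl group, and it is now bonded to O4 as well as N1. C9 is a methylene group between S6 and O4. The formal charges on N1 and S6 are gone, and the product is drawn with none.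

At B3LYP-D3(BJ)/def2-SVP in the gas phase: electronic energies, counted from the complex of the two partners; a bond's progress is the share made of its change in Wiberg bond order between the path's two ends. The step has a barrier of 8.0 kcal/mol and a reaction energy of -26.7 kcal/mol. At the saddle point C8-O4 measures 1.98 Å (bond order 0.30) and S6-C9 measures 2.52 Å (bond order 0.40). On the mean the two forming bonds have come 33% of their way at the saddle point; the 56 steps of its class computed alike show a median of 32%, eight of ten between 29% and 34%: this step lies at the upper edge of that span, within a point of its end. These steps split at their median reaction energy, -23.5 kcal/mol: the more downhill half has its saddle points at a median of 31%, the other half at 32%: within a point of each other: in this class the two halves do not part; this step is of the more downhill half. Its class beside two others computed alike, in the order of their median reaction energies; each gives that median and the median of how far the bonds have come at the saddle points: a [2+2] cycloaddition of a ketene with an alkyne to a cyclobutenone, 39 steps: -40.0 kcal/mol, 42%; this step's class, 56 steps: -23.5 kcal/mol, 32%; a [2,3]-sigmatropic rearrangement of a propargylic sulfenate to an allenyl sulfoxide, 72 steps: +4.1 kcal/mol, 50%. In this step's class the bonds have come within 3 points of the class's median in eight of ten or more of the steps: so much to allow for on a next step of the class. This step's reaction energy is better taken from ωB97M-V/def2-TZVP, which on the same geometries gives -36.9 kcal/mol. At ωB97M-V/def2-TZVP the median reaction energy for this step's class would be about -36 kcal/mol in place of -23.5 kcal/mol. At ωB97M-V/def2-TZVP the median reaction energy for the [2,3]-sigmatropic rearrangement of a propargylic sulfenate to an allenyl sulfoxide would be about -4 kcal/mol in place of +4.1 kcal/mol, so over half of the steps counted for it are downhill, not uphill.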